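Which bonds have to be made and broken in this step, and what becomes of its barrier between two kinds of calculation?

Look at the reaction as drawn, `C/[N+:1]([CH2-:5])=[CH:7]\C#N.CC(C)(C)[CH:4]=[CH2:8]>>CC(C)(C)[C@H:4]1[C@H:7](C#N)[N:1](C)[CH2:5][CH2:8]1`: the two bonds to make are C7-C4 and C5-C8. The step drawn here, read from left to right, is a 1,3-dipolar cycloaddition of an azomethine ylide to an alkene. No bond breaks outright; C4-C8, the double bond of the alkene, drops to a single bond, and so does N1-C7, the double bond of the ylide.

Now take each partner in turn. The ylide is `C/[N+:1]([CH2-:5])=[CH:7]\C#N`, a short open chain that carries two formal charges. N1 is the positive centre. It holds a methyl group, a single bond to the methylene end C5, which is the negative centre, and a double bond to C7. C7 bears one hydrogen and the cyano group, so the two ends of the ylide differ: C5 has two hydrogens and C7 has the nitrile substituent.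

The alkene is `CC(C)(C)[CH:4]=[CH2:8]`. Its two carbons differ as well: C8 is a bare methylene end, while C4 bears one hydrogen and a tert-butyl group.

The pairing of the atoms is read straight from the labels. The carbon with the cyano group, C7, bonds to the carbon with the tert-butyl group, C4, and the two methylene carbons, C5 and C8, bond to each other. The transition state of this step has the exo shape.

What is new in the product, `CN1CC[C@@H](C(C)(C)C)[C@@H]1C#N`, is a five-membered ring with one nitrogen. That nitrogen is neutral and keeps its methyl group, and the cyano and tert-butyl groups stand on neighbouring ring carbons, each of which is a stereocentre.

Both barriers are electronic energies in the gas phase, counted from the complex of the two partners, on geometries from B3LYP-D3(BJ)/def2-SVP. The two molecules first bind to a complex that lies 5.6 kcal/mol below them at B3LYP-D3(BJ)/def2-SVP; the saddle point lies above that complex and 0.3 kcal/mol below the separated molecules: hence the barriers here count from the complex. Keep basis-set superposition in mind: with a double-zeta basis, partners that sit close use each other's basis functions, so the complex and the saddle point both come out a few kcal/mol too low relative to the separated molecules. Between B3LYP-D3(BJ)/def2-SVP and B3LYP-D3(BJ)/def2-TZVP this step's barrier moves by +1.9 kcal/mol: from 5.3 kcal/mol to 7.2 kcal/mol. For that change the class's median is +1.4 kcal/mol over 308 steps computed alike; eight of ten lie between +0.8 kcal/mol and +1.9 kcal/mol; this step lies at the upper edge of that span. Add the class's median to a barrier at B3LYP-D3(BJ)/def2-SVP: in eight of ten or more of these steps the sum lay within 0.6 kcal/mol of the barrier at B3LYP-D3(BJ)/def2-TZVP; on a next step of the class allow for as much. For this step too the sum came within the allowance: 6.7 kcal/mol, 0.5 kcal/mol from its barrier at B3LYP-D3(BJ)/def2-TZVP; without the median added the miss is 1.9 kcal/mol; this step is one of the 308 steps counted.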